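Let us begin with what the forecaster could see: the structures, the bonds that change, the level and the medium. What it could not see was any number from the calculation. On the board we draw `c1cncc([CH2:1][C:2](=[O:4])[N-:9][Br:3])c1>>c1cncc([CH2:1][N:9]=[C:2]=[O:4])c1.[Br-:3]`.

As drawn, from left to right, this step is a Hofmann rearrangement of an N-haloamide anion to an isocyanate and a halide ion.

Take the left side first. N9 carries the negative charge and the bromine, C2 holds O4 as a carbonyl oxygen, and C1 is a methylene carbon between C2 and a pyridine ring. One ring carbon lies between the point of attachment and the ring nitrogen. On the right, C1 sits on N9, and N9, C2 and O4 form a chain of two double bonds, with the bromide set free. So C1-N9 forms, C1-C2 breaks, N9-Br3 breaks, and C2-N9 rises to a double bond.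

The forecaster reasoned that C1 would move from C2 to N9 with its bonding electrons, and that the nitrogen lone pair would push the bromide out. The forecaster judged that a methylene carbon would migrate less readily than a branched or aryl group because it would stabilise partial positive character at the migrating centre less. The forecaster thought that the electron-poor ring nearby would raise the cost slightly. Bromide should be a good leaving group in a polar continuum, and that should help hold the barrier down. The forecaster inferred a figure for the barrier from these points. For the geometry the forecaster pictured a roughly synchronous transition state. N9-Br3 would be lengthened past its normal length and not yet severed, and C1-N9 would still be long. That balance should place the transition state near the middle of the path.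

Now we turn to the calculation, and one convention goes on the board: energies are given in electronic energy at B3LYP-D3(BJ)/def2-TZVP//B3LYP-D3(BJ)/ma-def2-SVP (with p functions on hydrogen) in a conductor-like polarizable continuum model of water, unless something else is named, and a barrier is counted from the minimum at the reactant end of the path; the geometries were optimised in that medium too.

How high is the climb from the anion? The calculation arrives at a barrier in electronic energy above the minimum at the reactant end of the path at B3LYP-D3(BJ)/def2-TZVP//B3LYP-D3(BJ)/ma-def2-SVP (with p functions on hydrogen) in a conductor-like polarizable continuum model of water that comes to 13.9 kcal/mol. The blind forecast of 23.0 kcal/mol for the barrier in electronic energy above the minimum at the reactant end of the path at B3LYP-D3(BJ)/def2-TZVP//B3LYP-D3(BJ)/ma-def2-SVP (with p functions on hydrogen) in a conductor-like polarizable continuum model of water lies 9.1 kcal/mol over the calculated value. Beyond the saddle point the path ends with a reaction energy in electronic energy between the minima at the two ends of the path at B3LYP-D3(BJ)/def2-TZVP//B3LYP-D3(BJ)/ma-def2-SVP (with p functions on hydrogen) in a conductor-like polarizable continuum model of water that comes to -38.6 kcal/mol.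

Where does the bromine stand at the top of the climb? The optimised structures have N9-Br3 measuring 1.96 Å at the reactant end of the path and N9-Br3 measuring 2.58 Å at the transition state. The forecast of 2.35 Å for N9-Br3 is 0.23 Å shorter than the calculated value.

Now we look at the new bond, from the far end of the path back to the saddle point. Here we find C1-N9 measuring 1.45 Å at the product end of the path and C1-N9 measuring 2.12 Å at the transition state. Concerning this distance, the forecast of 2.10 Å for C1-N9 is 0.02 Å shorter than the calculated value and counts as a hit.

The bond that the migrating carbon leaves has C1-C2 measuring 1.55 Å at the reactant end of the path and C1-C2 measuring 1.79 Å at the transition state.

A note on the quantities that come next: charges are IAO charges and bond orders are Wiberg bond orders in the IAO basis, at B3LYP-D3(BJ)/ma-def2-SVP (with p functions on hydrogen).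

How far has each bond come at the top? The three drawn changes show C1-N9 with a bond order of 0.26 at the transition state, C1-C2 with a bond order of 0.51 and N9-Br3 with a bond order of 0.31. Around the central carbon we see C2-N9 with a bond order of 1.77 and O4-C2 with a bond order of 1.62.

We also follow the charge. The departing bromine has Br3 with a charge of -0.11 e at the reactant end of the path and Br3 with a charge of -0.70 e at the transition state. On the nitrogen we find N9 with a charge of -0.58 e at the reactant end of the path and N9 with a charge of -0.37 e at the transition state.

Along the path the bonds change in one stage, and along the path N9-Br3 changes before C1-N9. N9-Br3 stands at 66% of its change in bond order at the transition state, C1-C2 stands at 44% of its change in bond order, and C1-N9 stands at 25% of its change in bond order. So the transition state is less synchronous than the forecaster pictured. The three forming and breaking bonds have made 45% of their change in bond order on average. The blind forecast that the transition state would be central holds: the transition state is central.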